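What happens to `C[C@@]1(c2ccc(Cl)cc2)CC(=O)O1` when it comes apart, and how high is the barrier from one setting to the next?

Let us start from the drawing of the whole reaction: `C[C@@:7]1(c2ccc(Cl)cc2)[CH2:9][C:3](=O)[O:6]1>>C[C:7](c1ccc(Cl)cc1)=[O:6].O=[C:3]=[CH2:9]`. Look at the left side. C7 carries a methyl group, a chlorophenyl ring with its chlorine para to C7, the ring oxygen O6 and the methylene carbon C9, and that makes four neighbours and no hydrogen. Next to it, C9 has two hydrogens and links C7 to C3. C3 is a carbonyl carbon: it holds an oxygen outside the ring by a double bond and O6 by a single bond. Walk round from C7 through C9, C3 and O6 and you are back at C7, so the ring has four atoms, and it is a cyclic ester.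

Now look to the right of the arrow, where two molecules stand. One is `C[C:7](=[O:6])c1ccc(Cl)cc1`, a ketone: it keeps the methyl group and the chlorophenyl ring on C7, and O6 is now its carbonyl oxygen. The other is `[CH2:9]=[C:3]=O`, ketene: it holds C9 and C3, with the oxygen from outside the ring still on C3.

Lay the two sides next to each other and the bond changes can be read off. C9-C7 breaks. O6-C3 breaks. These two are opposite sides of the ring, so the ring falls into two fragments of two ring atoms each. C7-O6 rises to a double bond. C9-C3 rises to a double bond. So all four ring bonds take part, and the methyl group, the chlorophenyl ring, the outer oxygen and the two hydrogens keep their attachments as drawn.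

Getting from the left side to the right side means crossing a saddle point, and its height is the second part of your question. Each number in a solvent rests on single points at the gas-phase geometries, in electronic energy at B3LYP-D3(BJ)/def2-SVP, and is set against the gas phase; the barrier is counted from the minimum at the reactant end of the path; up to 0.5 kcal/mol counts as about the same. For this step the calculation gives a barrier of 46.9 kcal/mol in the gas phase. In acetonitrile the conductor-like model lowers the barrier by 0.1 kcal/mol and SMD raises it by 0.4 kcal/mol: both count as about the same as in the gas phase. In toluene the conductor-like model leaves the barrier unchanged to the tenth of a kcal/mol and SMD raises it by 0.6 kcal/mol: the first counts as about the same as in the gas phase. Acetonitrile and toluene leave the barrier about where the other does, 0.1 kcal/mol apart, both in the conductor-like model. By charge is meant the IAO charge. The labelled atoms are the ring atoms as drawn, C7, C9, C3 and O6, and at them C9-C7 and O6-C3 break and C9-C3 and C7-O6 rise to double bonds. Signs aside, the labelled atoms bear 0.17 e more charge at the transition state than at the reactant end of the path. In every 100 steps computed alike whose labelled atoms bear over 0.10 e more charge, signs aside, at the transition state, acetonitrile in the conductor-like model lowers the barrier in 62, raises it in 17 and leaves it about the same in 21: this step belongs to the 21 with about the same barrier; in SMD acetonitrile leaves this step's barrier about the same. For steps of this kind the more reliable ωB97M-V/def2-TZVP puts the gas-phase barrier about 5 kcal/mol higher than B3LYP-D3(BJ)/def2-SVP does, which would make it about 52 kcal/mol for this step.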